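The drawing, `O=S(=O)(Oc1ccc([CH:6]=[O:4])cc1Br)c1ccc2ccccc2c1.C/[CH:5]=[CH:8]/[N:7]1CCC[C@H]1C(=O)[OH:2]>>C[C@@H:5]([C@H:6](c1ccc(OS(=O)(=O)c2ccc3ccccc3c2)c(Br)c1)[OH:4])/[CH:8]=[N+:7]1\CCC[C@H]1C(=O)[O-:2]`, shows the substrate with an aldehyde group: C6 is double-bonded to O4 and joined to an aryl ring that also carries a bromine and a sulfonate ester. In the propanal proline enamine, C5 bears a methyl group and is double-bonded to C8, and C8 is joined to N7. The proline part is a five-membered ring with a carboxylic acid on it. N7 is the ring nitrogen, and the ring carbon next to it carries the acid, whose O2 holds H2.

The drawing shows an addition of a proline enamine to an aldehyde.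

Two bonds must form, C6-C5 and O4-H2, and H2-O2 must break. C8-C5 drops to a single bond, N7-C8 rises to a double bond and O4-C6 drops to a single bond. In the product, C6 carries a hydroxyl group made of O4 and the former H2, and O2 belongs to a carboxylate.

The forecaster reasoned that an alkoxide could not build up unassisted at O4, so the transfer of H2 should keep pace with the new carbon-carbon bond. The forecaster reasoned that an alkoxide would be more basic than a carboxylate, so H2 should sit between O2 and O4 and lean toward O4. The forecaster judged that the forming C6-C5 distance should be the one usual for a neutral nucleophile adding to a carbonyl. The forecaster reasoned that the sulfonate ester oxygen and the bromine should withdraw electrons and lower the barrier somewhat. The methyl group on C5 should hinder the attack somewhat. The forecaster judged that the free energy correction should add only slightly to the electronic barrier.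

For the new carbon-carbon bond, the optimised saddle point has C6-C5 at 1.91 Å at the transition state, beside C6-C5 at 1.57 Å at the product end of the path. The blind forecast of 2.00 Å for C6-C5 at the transition state proved 0.09 Å too long. On the hydrogen, H2-O2 at the transition state, 1.07 Å, is shorter than O4-H2, 1.40 Å. Beside these stand H2-O2 at 0.98 Å at the reactant end of the path and O4-H2 at 0.99 Å at the product end of the path. The blind forecast of 1.22 Å for O4-H2 at the transition state proved 0.18 Å too short.

The Wiberg bond orders come from GFN2-xTB. The two new bonds show a C6-C5 bond order of 0.48 at the transition state and an O4-H2 bond order of 0.23, and H2-O2 shows an H2-O2 bond order of 0.61. In the enamine and the carbonyl, the calculation has a C8-C5 bond order of 1.30, an N7-C8 bond order of 1.47 and an O4-C6 bond order of 1.36.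

Now the energy: the zero is the complex of the two partners, the scale gas-phase free energy (298 K, 1 atm, low modes after Grimme), unless said otherwise. OrbMol v2, a neural network potential, gave the geometries and energies. The step has a 14.2 kcal/mol barrier. For the height, the blind forecast of 13.0 kcal/mol for the barrier proved 1.2 kcal/mol too low. The step carries a 5.2 kcal/mol reaction energy between the minima at the two ends of the path. Only one starting conformer was followed. The potential was trained to reproduce ωB97M-V/def2-TZVPD results. The energy of the saddle point was lowered by three tenths of a kcal/mol, a correction fitted to DFT on steps of this kind.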